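`O=[C:8]1[CH:3]=[C:6](C(F)(F)F)[C@@H:2]1c1ccoc1`

Bonds to account for, by label: C8-C2 breaks, C8-C3 rises to a double bond, C6-C2 rises to a double bond, and C3-C6 drops to a single bond. Nothing forms between atoms that were apart: one bond breaks, and the other three are changes of order. The whole step as drawn, labels on: `O=[C:8]1[CH:3]=[C:6](C(F)(F)F)[C@@H:2]1c1ccoc1>>O=[C:8]=[CH:3]/[C:6](C(F)(F)F)=[CH:2]/c1ccoc1`.

Now the starting material, `O=C1C=C(C(F)(F)F)[C@@H]1c1ccoc1`. It is a four-membered carbon ring with a ketone in the ring and two substituents on it. With labels it is `O=[C:8]1[CH:3]=[C:6](C(F)(F)F)[C@@H:2]1c1ccoc1`, and it pays to walk round it slowly. C8 is the carbonyl carbon, bonded to C3 and to C2. C3 carries one hydrogen and is doubly bonded to C6. C6 carries the trifluoromethyl group and is joined to C2. C2 links back to C8 and carries one hydrogen and the furan ring. It is also the one stereocentre in the molecule. The furan ring is attached through a ring carbon that is not adjacent to the ring oxygen.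

So all four ring atoms are reacting atoms, and both substituents sit directly on them, on neighbouring carbons: the trifluoromethyl group on C6, the furan ring on C2. C2 is also the atom that parts from the carbonyl carbon.

The product is `O=C=C/C(=C/c1ccoc1)C(F)(F)F`, labelled `O=[C:8]=[CH:3]/[C:6](C(F)(F)F)=[CH:2]/c1ccoc1`, an isomer of the reactant with the four-membered ring gone. It is an open chain. Read from the oxygen, it runs C8, C3, C6, C2, then the furan ring. C8 now has double bonds on both sides, to the oxygen and to C3, so the end of the chain is a cumulated carbon-carbon-oxygen unit. C3 keeps its hydrogen. The trifluoromethyl group stays on C6, now an interior alkene carbon of the chain. C2 keeps its hydrogen and the furan ring, which is untouched and stands at the far end. C2 is now an alkene carbon, and the stereocentre is gone.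

For this reaction's class there is a card, counted over 45 reactions that we computed ourselves; as drawn, each is an electrocyclic ring opening of a cyclobutenone to a vinylketene, and each has a path that joins its two ends; all of them lie outside the larger kinds of reactant in this class, and have an aryl or hetaryl group as their varied group. Energies are electronic energies at ωB97M-V/def2-TZVP//B3LYP-D3(BJ)/def2-SVP in the gas phase; a barrier counts from the minimum at the reactant end of the path. The card's barriers have a median of 26.0 kcal/mol; eight of ten lie between 21.7 kcal/mol and 32.7 kcal/mol. The card's test on itself: each member is left out in turn and given the median of the others; the mean absolute error is 3.2 kcal/mol, and 42% of the estimates lie within two kcal/mol. Made without this reaction, the estimate is 26.0 kcal/mol. The calculation gives a barrier of 24.3 kcal/mol. Among the card's barriers this one lies inside the span that holds eight of ten. The estimate is 1.7 kcal/mol too high; this miss is smaller than the card's mean error, 3.2 kcal/mol. At the saddle point, C8-C2 measures 2.09 Å to 2.17 Å in eight of ten of the card's reactions, 2.13 Å by the card's estimate and 2.09 Å in the calculation. As judged by how far its bonds have changed, the saddle point is central.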